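Before anything happens, read the groups off the drawing, `C/[C:9](O)=[N:4]/[C:8](O)=[CH:3]/N>>C[C@:9]1(O)[N:4]=[C:8](O)[C@H:3]1N`: a methyl group and a hydroxyl group sit on C9, another hydroxyl group sits on C8, and C3 carries one hydrogen and an amino group.

The steps classed with this one are steps that start from one molecule, taken from a public data set and computed anew; they share one pattern of bonds with it: a carbon-carbon bond forms, a carbon-nitrogen single bond becomes a double bond, a carbon-carbon double bond becomes a single bond and a carbon-nitrogen double bond becomes a single bond. Of a structure only the changing bonds, and which of them have an atom in common, decide on membership; 10 non-hydrogen atoms is the largest member's size.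

What is your reactant, `C/[C:9](O)=[N:4]/[C:8](O)=[CH:3]/N`? It is one open molecule whose reacting atoms run C9, N4, C8, C3 along a chain. You see a double bond between C9 and N4, a single bond between N4 and C8, and a double bond between C8 and C3. N4 carries no hydrogen and no group of its own; its only neighbours are C9 and C8.

Which bonds change? C9-C3 forms, and it joins the two ends of that chain. C8-C3 drops to a single bond, C8-N4 rises to a double bond, and C9-N4 drops to a single bond. At the saddle point the reacting atoms form a ring of four atoms.

And what do you get? The product, `C[C@:9]1(O)[N:4]=[C:8](O)[C@H:3]1N`, is a four-membered ring with one carbon-nitrogen double bond in it. C9 now bears the new bond to C3 beside its methyl and hydroxyl groups, and both C9 and C3 are drawn as stereocentres.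

Both barriers are electronic energies in the gas phase, counted from the minimum at the reactant end of the path, on geometries from B3LYP-D3(BJ)/def2-SVP. Between M06-2X/def2-TZVP and ωB97M-V/def2-TZVP this step's barrier moves by -1.7 kcal/mol: from 44.3 kcal/mol to 42.6 kcal/mol. For that change the class's median is -2.1 kcal/mol over 289 steps computed alike; eight of ten lie between -2.8 kcal/mol and -1.5 kcal/mol; this step lies inside that span. For a next step computed alike expect the barrier at ωB97M-V/def2-TZVP within 0.7 kcal/mol of its barrier at M06-2X/def2-TZVP plus the class's median: eight of ten or more of the counted steps lay inside. With nothing added this step's barriers at M06-2X/def2-TZVP and at ωB97M-V/def2-TZVP lie 1.7 kcal/mol apart; adding the median gives 42.2 kcal/mol and leaves 0.4 kcal/mol: within the allowance. This step belongs to the 289 steps counted.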